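`CC[C:1]#[N+:5][O-:8].CN(C)/[CH:7]=[CH:9]/C#N`

Notes to self on this cycloaddition. Five atoms make the ring in which the bonds change at the saddle point: C1, N5, O8, C7 and C9. Three come from `CC[C:1]#[N+:5][O-:8]`, where C1 carries the ethyl group, N5 the formal plus charge and O8 the formal minus charge. Two come from `CN(C)/[CH:7]=[CH:9]/C#N`, where C7 carries the dimethylamino group and C9 the cyano group. Labelled, the whole step is `CC[C:1]#[N+:5][O-:8].CN(C)/[CH:7]=[CH:9]/C#N>>CC[C:1]1=[N:5][O:8][C@H:7](N(C)C)[C@H:9]1C#N`.

Reading the drawing: C1-C9 forms and O8-C7 forms. C1-N5 drops to a double bond as drawn. C9-C7 drops to a single bond. The product `CCC1=NO[C@H](N(C)C)[C@H]1C#N` is a heterocycle with the dimethylamino group on the carbon next to oxygen and the cyano group on the neighbouring carbon.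

Questions to keep in mind. How high is the barrier? How far does that number depend on the level named beside it? What does the reaction energy look like beside it?

Convention for everything below: the level is B3LYP-D3(BJ)/def2-SVP in the gas phase and the energies are given in electronic energy, unless something else is named; a barrier is counted from the separated molecules. All structures, the saddle point and the minima on both sides, were optimised at that level; each other level is a single point on those structures.

At the geometry's own level the step has a barrier in electronic energy above the separated molecules at B3LYP-D3(BJ)/def2-SVP in the gas phase that comes to 7.0 kcal/mol. Alongside it stands a -31.7 kcal/mol reaction energy in electronic energy between the separate, relaxed molecules of the two sides at B3LYP-D3(BJ)/def2-SVP in the gas phase.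

Now the other levels, by name. Staying with the same basis set, the calculation gives a barrier in electronic energy above the separated molecules at PBE0-D3(BJ)/def2-SVP//B3LYP-D3(BJ)/def2-SVP in the gas phase that comes to 7.7 kcal/mol. As for the shift, set against B3LYP-D3(BJ)/def2-SVP, PBE0-D3(BJ)/def2-SVP//B3LYP-D3(BJ)/def2-SVP moves the barrier, counted from the separated molecules, by 0.7 kcal/mol, which counts as about the same, both in electronic energy in the gas phase. The reaction side there is a -37.6 kcal/mol reaction energy in electronic energy between the separate, relaxed molecules of the two sides at PBE0-D3(BJ)/def2-SVP//B3LYP-D3(BJ)/def2-SVP in the gas phase.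

Next pair, sharing one basis set. One of them yields a barrier in electronic energy above the separated molecules at M06-2X/6-311+G(d,p)//B3LYP-D3(BJ)/def2-SVP in the gas phase that comes to 11.2 kcal/mol. Set against B3LYP-D3(BJ)/def2-SVP, M06-2X/6-311+G(d,p)//B3LYP-D3(BJ)/def2-SVP raises the barrier, counted from the separated molecules, by 4.2 kcal/mol, both in electronic energy in the gas phase. Its partner comes with a barrier in electronic energy above the separated molecules at ωB97X-D/6-311+G(d,p)//B3LYP-D3(BJ)/def2-SVP in the gas phase that comes to 11.1 kcal/mol. Set against B3LYP-D3(BJ)/def2-SVP, ωB97X-D/6-311+G(d,p)//B3LYP-D3(BJ)/def2-SVP raises the barrier, counted from the separated molecules, by 4.1 kcal/mol, both in electronic energy in the gas phase. For the two reaction energies I note a -39.1 kcal/mol reaction energy in electronic energy between the separate, relaxed molecules of the two sides at M06-2X/6-311+G(d,p)//B3LYP-D3(BJ)/def2-SVP in the gas phase and a -37.0 kcal/mol reaction energy in electronic energy between the separate, relaxed molecules of the two sides at ωB97X-D/6-311+G(d,p)//B3LYP-D3(BJ)/def2-SVP in the gas phase.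

One level remains. Its single points put the step at a barrier in electronic energy above the separated molecules at ωB97M-V/def2-TZVP//B3LYP-D3(BJ)/def2-SVP in the gas phase that comes to 10.9 kcal/mol. The reaction energy entry is a -40.9 kcal/mol reaction energy in electronic energy between the separate, relaxed molecules of the two sides at ωB97M-V/def2-TZVP//B3LYP-D3(BJ)/def2-SVP in the gas phase. Set against B3LYP-D3(BJ)/def2-SVP, ωB97M-V/def2-TZVP//B3LYP-D3(BJ)/def2-SVP raises the barrier, counted from the separated molecules, by 3.9 kcal/mol, both in electronic energy in the gas phase.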